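`COC(=O)[N-:1]/[N+:3](C)=[N:7]/C.FC(F)(F)[C:4]#[CH:8]>>COC(=O)[N:1]1[N:3](C)[N:7](C)[C:4](C(F)(F)F)=[CH:8]1`

`COC(=O)[N-:1]/[N+:3](C)=[N:7]/C.FC(F)[C:4]#[CH:8]>>COC(=O)[N:1]1[N:3](C)[N:7](C)[C:4](C(F)F)=[CH:8]1`

Read from left to right, both reactions drawn here are of one class: each is a 1,3-dipolar cycloaddition of an azimine to an alkyne.

The two structures differ at a single place: the group on C4 of the alkyne is a trifluoromethyl group in the trifluoromethyl member and a difluoromethyl group in the difluoromethyl member, with one fluorine exchanged for hydrogen. The rest of the drawing is common to the two. The azimine is a chain of three nitrogens. The terminal atom N1 carries the formal negative charge and a methoxycarbonyl group; the central atom N3 carries the formal positive charge and a methyl group; N7, joined to N3 by a double bond, carries the second methyl group. The partner is a terminal alkyne, with the triple bond C4-C8 running from the substituted carbon C4 to C8, which bears hydrogen. In both members two bonds form, N7-C4 and N1-C8, joining the ends of the azimine to the alkyne carbons. No bond breaks as drawn. N7-N3 drops to a single bond, and C4-C8 drops to a double bond. The changed group stands directly on C4, an atom that gains a bond. The products are neutral five-membered rings of N1, N3, N7, C4 and C8, with the double bond between C4 and C8 inside the ring. The methoxycarbonyl group stays on N1, the methyl groups stay on N3 and N7, and the fluorinated group stays on C4.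

Each structure is the one optimised at B3LYP-D3(BJ)/def2-SVP, whatever the level of its energy; for either member a barrier is the height above the separated molecules; two barriers that lie 1.0 kcal/mol or less apart count as too close to call; all barriers here are electronic energies in the gas phase.

At M06-2X/def2-TZVP one finds a barrier of 6.7 kcal/mol for the trifluoromethyl member and of 7.8 kcal/mol for the difluoromethyl member: the two lie 1.1 kcal/mol apart, and the trifluoromethyl member has the lower barrier.

At ωB97M-V/def2-TZVP the calculation gives 6.0 kcal/mol for the trifluoromethyl member and 7.2 kcal/mol for the difluoromethyl member; the trifluoromethyl member's is the lower by 1.2 kcal/mol.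

The barriers move by -0.7 kcal/mol for the trifluoromethyl member and by -0.6 kcal/mol for the difluoromethyl member between M06-2X/def2-TZVP and ωB97M-V/def2-TZVP; taken as the difluoromethyl member's barrier less the trifluoromethyl member's, the gap is +1.1 kcal/mol at M06-2X/def2-TZVP and +1.2 kcal/mol at ωB97M-V/def2-TZVP, a move of 0.1 kcal/mol.

For the 570 pairs counted in this class, which 377 reactions make up, 1.0 kcal/mol is the median size of a barrier's move and 0.4 kcal/mol that of a gap's; eight of ten gaps move by 0.8 kcal/mol or less; counted over the 402 pairs whose gap is called at M06-2X/def2-TZVP: the same order at ωB97M-V/def2-TZVP in 358, the other order in none, too close to call in 44; this pair is among those counted.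

Where a further pair of the class comes in, carry the gap over from M06-2X/def2-TZVP to ωB97M-V/def2-TZVP unchanged and allow 0.8 kcal/mol, which covers eight cases of ten; a single barrier is another matter: its median move, 1.0 kcal/mol, is at least twice the gap's, 0.4 kcal/mol; how true either level is lies outside these numbers.

The gap of this pair moves by 0.1 kcal/mol, which lies within the 0.8 kcal/mol of eight in ten; the order of the two holds, with the trifluoromethyl member the lower at M06-2X/def2-TZVP as at ωB97M-V/def2-TZVP.

How often such an estimate holds was counted on some computed cases of the class; for further cases it may hold less often.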